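A protonated carbonyl group, its oxygen bearing a hydrogen and the formal positive charge, carries two alkene arms in the step `[OH+]=C([C:5](F)=[CH2:8])/[CH:4]=[CH:1]/c1ccccc1>>OC1=[CH:4][C@@H:1](c2ccccc2)[CH2:8][C+:5]1F`. The step drawn here, read from left to right, is a Nazarov cyclisation.

What sits at the reacting atoms of this cation? On one side of the carbonyl carbon stands C5, which bears a fluorine atom and is double-bonded to C8, a methylene end with two hydrogens. On the other side stands C4, a carbon with one hydrogen, double-bonded to C1. C1 bears one hydrogen and a phenyl ring.

Which atoms are joined in the step? Five carbons run in a chain from C8 through C5, the carbonyl carbon and C4 to C1, and the two ends of that chain share no bond in the reactant. The new bond is C8-C1: C8-C1 forms.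

Which of the existing bonds change? Both arms take part. C8-C5 drops to a single bond. C4-C1 drops to a single bond.

What is new in the product `OC1=[CH:4][C@@H:1](c2ccccc2)[CH2:8][C+:5]1F`? It holds a five-membered carbon ring. The oxygen is now a neutral hydroxyl group, on a ring carbon double-bonded to C4. C1 is a stereocentre, drawn as one configuration, with its phenyl ring and hydrogen. C8 is a ring methylene group. C5 still bears the fluorine atom and now carries the formal positive charge.

On geometries from B3LYP-D3(BJ)/def2-SVP throughout: electronic energies in the gas phase, with barriers from the reactant at its lowest located minimum. 26.3 kcal/mol at B3LYP-D3(BJ)/def2-SVP, 25.9 kcal/mol at B3LYP-D3(BJ)/def2-TZVP: this step's barrier moves by -0.4 kcal/mol between the two. That move has a median of -0.4 kcal/mol in its class (73 steps computed alike) and runs from -1.4 kcal/mol to +0.2 kcal/mol in eight of ten: this step lies inside that span. A small median move, -0.4 kcal/mol: what counts on a next step of this class computed alike is the allowance, 1.0 kcal/mol around the barrier at B3LYP-D3(BJ)/def2-SVP with the median added: it held in eight of ten or more of these steps. For this step the sum is 25.9 kcal/mol and the barrier at B3LYP-D3(BJ)/def2-TZVP 25.9 kcal/mol: 0.0 kcal/mol apart, within the allowance; without the median added the miss is 0.4 kcal/mol; this step is one of the 73 steps counted.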